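Look at the groups on the reacting atoms as drawn in `COC(=O)c1ccc([C:5](=[O:6])/[CH:3]=[CH:4]\[O:1][C:8](C)=O)cc1>>COC(=O)c1ccc(/[C:5]([O:6][C:8](C)=O)=[CH:3]/[CH:4]=[O:1])cc1`: on the left, an acetyl group sits on O1, and C5 carries a benzene ring with a methyl ester para to it. As drawn, from left to right, this step is a 1,5-shift of an acyl group between the two oxygens of an enol ester of a 1,3-dicarbonyl compound.

What is the reactant, then? Read along its chain, starting from the benzene ring. C5 is a ketone carbon, double-bonded to O6 and joined to the ring and to C3. C3 and C4 are the two carbons of a carbon-carbon double bond, and each of them bears one hydrogen. C4 also holds O1, and O1 links on to C8, the carbonyl carbon of the acetyl group, which bears its own carbonyl oxygen and a methyl group. You therefore have two oxygens at the ends of one chain: O1, the enol oxygen that carries the acetyl group, and O6, the ketone oxygen, with three carbons between them.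

Which bonds change? At the acetyl group, O6-C8 forms and O1-C8 breaks. And what becomes of the chain between the two oxygens? C5-C3 rises to a double bond, and O6-C5 drops to a single bond. C3-C4 drops to a single bond, and C4-O1 rises to a double bond.

What is new in the product, `COC(=O)c1ccc(/[C:5](=[CH:3]/[CH:4]=[O:1])[O:6][C:8](C)=O)cc1`? C4, with its one hydrogen, is now an aldehyde carbon, and C5 bears the acetyl group through O6, next to the benzene ring. The methyl ester on that ring stands as drawn on both sides.

Both barriers are electronic energies in the gas phase, counted from the reactant at its lowest located minimum, on geometries from B3LYP-D3(BJ)/def2-SVP. +1.0 kcal/mol: by so much this step's barrier moves from B3LYP-D3(BJ)/def2-SVP, 13.3 kcal/mol, to B3LYP-D3(BJ)/def2-TZVP, 14.3 kcal/mol. That move has a median of -0.1 kcal/mol in its class (160 steps computed alike) and runs from -0.5 kcal/mol to +0.7 kcal/mol in eight of ten: this step lies over the upper end of that span. The class's median move, -0.1 kcal/mol, is small: what counts on a next step of this class computed alike is the allowance: the barrier at B3LYP-D3(BJ)/def2-SVP with the median added came within 0.8 kcal/mol of the barrier at B3LYP-D3(BJ)/def2-TZVP in eight of ten or more of these steps. For this step the sum did not come within the allowance: 13.2 kcal/mol, 1.1 kcal/mol from its barrier at B3LYP-D3(BJ)/def2-TZVP.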